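I start with what the forecaster could see. It had the drawn structures, the list of bonds that change, the level and the medium. It had no calculated number. I write the step down: `[NH2+]=[C-:1][NH2:3].[O:2]=[CH:8][CH2:4][CH3:10]>>[H]/[N:3]=[C:1](\N)[CH2:4][CH:8]([OH:2])[CH3:10]`. To name the molecules, partner A is `[NH2:3][C-:1]=[NH2+]`, which bears C1, N3 and H3, and partner B is `[CH3:10][CH2:4][CH:8]=[O:2]`, which bears O2, C4, C8 and C10.

I read the drawing. C1 bears the formal negative charge and sits beside a positively charged nitrogen. The bond C4-C1 forms. The methyl carbon C10 leaves C4, so C4-C10 breaks and C8-C10 forms. The hydrogen H3 changes hands: N3-H3 breaks and O2-H3 forms. The carbonyl bond C8-O2 drops to a single bond, C1-N3 rises to a double bond, and the double bond from C1 to the other nitrogen drops to a single bond. All of this is asked of one step.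

Now the forecast. The forecaster reasoned that a methyl group has no lone pair and no pi system to help it across. It pictured C10 bridging C4 and C8 roughly evenly, and it expected both partial bonds to be stretched alike. The forecaster judged the proton transfer to be the cheapest part of the step. It expected that transfer to be somewhat advanced at the saddle point, so that N3-H3 would be stretched but not yet broken. The forecaster thought that a bridging methyl shift, a carbon-carbon bond made at a saturated carbon and a proton transfer would stack their costs. The barrier should therefore lie well above that of an ordinary nucleophilic addition. The forecaster argued that forming and breaking bonds would balance, and it concluded that the transition state should lie midway along the path.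

I turn to the optimised saddle point and take the methyl group at its new anchor. The structure has C8-C10 at 2.08 Å at the transition state, against C8-C10 at 1.52 Å at the product end of the path. The blind forecast of 2.05 Å for C8-C10 at the transition state is 0.03 Å shorter than the calculated value and counts as a hit. The old anchor of the methyl group is next: I find C4-C10 at 2.16 Å, and C4-C10 at 1.54 Å at the reactant end of the path. The new bond to partner A appears as C4-C1 at 2.17 Å at the transition state.

Then the proton. The path begins with N3-H3 at 1.02 Å at the reactant end of the path, and the saddle point has N3-H3 at 1.04 Å at the transition state. For this bond, the forecast of 1.25 Å for N3-H3 is 0.21 Å longer than the calculated value. On the oxygen side I read O2-H3 at 1.79 Å.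

How high is the climb? I fix the convention: unless something else is named, an energy here is an electronic energy at M06-2X/def2-TZVP on geometries from B3LYP-D3(BJ)/def2-SVP in the gas phase, and a barrier is counted from the complex of the two partners. The saddle point stands on a barrier in electronic energy above the complex of the two partners at M06-2X/def2-TZVP//B3LYP-D3(BJ)/def2-SVP in the gas phase that comes to 61.3 kcal/mol. The blind forecast of 62.0 kcal/mol for the barrier in electronic energy above the complex of the two partners at M06-2X/def2-TZVP//B3LYP-D3(BJ)/def2-SVP in the gas phase lies 0.7 kcal/mol over the calculated value and counts as a hit. Beyond the saddle point comes a reaction energy in electronic energy between the minima at the two ends of the path at M06-2X/def2-TZVP//B3LYP-D3(BJ)/def2-SVP in the gas phase that comes to -38.5 kcal/mol.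

How far have the bonds come at the top? A word on terms: by bond order is meant the Wiberg bond order in the IAO basis, by charge the IAO charge, at B3LYP-D3(BJ)/def2-SVP. For the breaking carbon-carbon bond, C4-C10 stands at 65% of its change in bond order at the transition state. For the two new carbon-carbon bonds, C4-C1 stands at 40% of its change in bond order, and C8-C10 stands at 35% of its change in bond order. The proton pair gives its own account: N3-H3 stands at 8% of its change in bond order, and O2-H3 stands at 7% of its change in bond order. Over the whole set, on average the several forming and breaking bonds stand at 31% of their change in bond order. As to where the saddle point sits, the blind forecast that the transition state would be central does not hold: this is an early transition state.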